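`CC(C)C/[C:9]([CH3:3])=[CH:8]/[CH:7]=[O:2]`

I read the groups on the reacting atoms first. C3 is a methyl carbon on C9, and H3 is one of its hydrogens. C9 also bears an isobutyl group and is double-bonded to C8. C8 is joined to C7, the aldehyde carbon, and C7 bears O2. I write the step out: `CC(C)C/[C:9]([CH3:3])=[CH:8]/[CH:7]=[O:2]>>CC(C)C[C:9](=[CH2:3])/[CH:8]=[CH:7]\[OH:2]`.

The step drawn here, read from left to right, is a [1,5] sigmatropic shift of hydrogen from a methyl group, cis to the carbonyl group, to the oxygen of an enone or enal, giving a dienol.

Now I follow the bonds. H3-C3 breaks and H3-O2 forms. C3-C9 rises to a double bond. C9-C8 drops to a single bond. C8-C7 rises to a double bond. C7-O2 drops to a single bond.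

How hard is that? The forecaster reasoned that C3 stood on the same side of C9-C8 as the aldehyde. It reasoned that H3 could therefore reach O2 without large distortion. The forecaster mistook the C3 methyl group, which is allylic, for an unactivated one, and so argued that a strong carbon-hydrogen bond had to break with H3 only partly bonded to O2. It concluded that this cost should set the height of the barrier.

And the product? The forecaster reasoned that the step traded a carbon-oxygen double bond for a hydroxyl on a conjugated diene. It expected conjugation and the alkyl substituent at C9 to recover only part of the cost. It judged that the carbonyl was still the stronger arrangement. The forecaster expected the product to lie above the reactant.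

Time for a number. The level is ωB97M-V/def2-TZVP//B3LYP-D3(BJ)/def2-SVP in the gas phase and the energies are given in electronic energy, unless something else is named; a barrier is counted from the reactant at its lowest located minimum. The calculation finds a 29.6 kcal/mol barrier in electronic energy above the reactant at its lowest located minimum at ωB97M-V/def2-TZVP//B3LYP-D3(BJ)/def2-SVP in the gas phase. The blind forecast of 38.0 kcal/mol for the barrier in electronic energy above the reactant at its lowest located minimum at ωB97M-V/def2-TZVP//B3LYP-D3(BJ)/def2-SVP in the gas phase lies 8.4 kcal/mol over the calculated value.

I commit to that saddle point and ask where the count starts. The minimum at the reactant end of the path is a starting point of its own. Counting from it, I get a 29.6 kcal/mol barrier in electronic energy above the minimum at the reactant end of the path at ωB97M-V/def2-TZVP//B3LYP-D3(BJ)/def2-SVP in the gas phase.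

Next I keep the geometries and change only the level. With the saddle point and the minima on both sides kept as optimised at B3LYP-D3(BJ)/def2-SVP, the barrier in electronic energy above the reactant at its lowest located minimum in the gas phase comes to 27.5 kcal/mol at B3LYP-D3(BJ)/def2-SVP, 29.4 kcal/mol at M06-2X/6-311+G(d,p), 25.9 kcal/mol at PBE0-D3(BJ)/def2-TZVP and 29.6 kcal/mol at ωB97M-V/def2-TZVP. I check one shift, and going from B3LYP-D3(BJ)/def2-SVP to M06-2X/6-311+G(d,p)//B3LYP-D3(BJ)/def2-SVP, in electronic energy in the gas phase, raises the barrier, counted from the reactant at its lowest located minimum, by 1.9 kcal/mol. I then check a second shift, and going from B3LYP-D3(BJ)/def2-SVP to PBE0-D3(BJ)/def2-TZVP//B3LYP-D3(BJ)/def2-SVP, in electronic energy in the gas phase, lowers the barrier, counted from the reactant at its lowest located minimum, by 1.6 kcal/mol.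

Last I put in continuum solvents, and going from the gas phase to a conductor-like polarizable continuum model of acetonitrile at B3LYP-D3(BJ)/def2-SVP, in electronic energy, raises the barrier, counted from the reactant at its lowest located minimum, by 1.2 kcal/mol. I swap the model, and going from the gas phase to the SMD (solvation model based on density) continuum model of acetonitrile at B3LYP-D3(BJ)/def2-SVP, in electronic energy, moves the barrier, counted from the reactant at its lowest located minimum, by 0.9 kcal/mol, which counts as about the same. I change the solvent, and going from the gas phase to a conductor-like polarizable continuum model of toluene at B3LYP-D3(BJ)/def2-SVP, in electronic energy, moves the barrier, counted from the reactant at its lowest located minimum, by 0.6 kcal/mol, which counts as about the same. I swap the model again, and going from the gas phase to the SMD (solvation model based on density) continuum model of toluene at B3LYP-D3(BJ)/def2-SVP, in electronic energy, moves the barrier, counted from the reactant at its lowest located minimum, by 0.5 kcal/mol, which counts as about the same.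

Where does the step lead? The step shows a reaction energy of 10.5 kcal/mol in electronic energy between the minima at the two ends of the path at ωB97M-V/def2-TZVP//B3LYP-D3(BJ)/def2-SVP in the gas phase. I note a reaction energy of 12.0 kcal/mol in electronic energy between the minima at the two ends of the path at B3LYP-D3(BJ)/def2-SVP in the gas phase. I also find a reaction energy of 10.5 kcal/mol in electronic energy between the separate, relaxed molecules of the two sides at ωB97M-V/def2-TZVP//B3LYP-D3(BJ)/def2-SVP in the gas phase. The blind forecast of 12.0 kcal/mol for the reaction energy in electronic energy between the separate, relaxed molecules of the two sides at ωB97M-V/def2-TZVP//B3LYP-D3(BJ)/def2-SVP in the gas phase lies 1.5 kcal/mol over the calculated value and counts as a hit.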